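`O=CC[CH2:9][C:7]#[N:3]`

Two bonds carry this step: C9-C7 breaks and C9-N3 forms. In the reactant `O=CC[CH2:9][C:7]#[N:3]` the methylene carbon C9 is attached to the carbon end of the cyano group; in the product `O=CC[CH2:9][N+:3]#[C-:7]` the same carbon is attached to N3, and C7 is left as the terminal atom with a formal negative charge beside a formally positive N3. The aldehyde group and the methylene group next to it are drawn identically on both sides of the arrow, so the change is confined to three atoms. At the saddle point these three reacting atoms, C9, C7 and N3, form a ring of three atoms. The saddle point and the minima on both sides of it were optimised at B3LYP-D3(BJ)/def2-SVP in the gas phase; each of the other levels discussed below enters as a single point on those geometries.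

What remains open is a matter of numbers. How high is the climb to this three-membered arrangement, and by how much does the answer move when the level is changed while the geometries stay as they are? A convention comes in front of any value: what follows is electronic energy at B3LYP-D3(BJ)/def2-SVP in the gas phase wherever nothing else is named, with each barrier counted from the minimum at the reactant end of the path.

The shifts are taken up in turn, starting with the dispersion term of the geometry's own level. The calculation gives that at B3LYP-D3(BJ)/def2-SVP, in electronic energy, the D3(BJ) dispersion term moves the barrier, counted from the minimum at the reactant end of the path, by 0.3 kcal/mol, which counts as about the same. Next comes the change of level to a different functional and basis set, where the calculation gives that in electronic energy in the gas phase, the change from B3LYP-D3(BJ)/def2-SVP to M06-2X/def2-TZVP//B3LYP-D3(BJ)/def2-SVP lowers the barrier, counted from the minimum at the reactant end of the path, by 4.5 kcal/mol. For the remaining level, the calculation gives that in electronic energy in the gas phase, the change from B3LYP-D3(BJ)/def2-SVP to ωB97M-V/def2-TZVP//B3LYP-D3(BJ)/def2-SVP lowers the barrier, counted from the minimum at the reactant end of the path, by 5.4 kcal/mol.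

With the shifts stated, the barriers themselves can be set side by side for this one saddle point. According to the calculation, on the geometries optimised at B3LYP-D3(BJ)/def2-SVP, the saddle point's and those of the minima on both sides, the barrier in electronic energy above the minimum at the reactant end of the path in the gas phase comes to 64.3 kcal/mol at B3LYP-D3(BJ)/def2-SVP, 64.6 kcal/mol at B3LYP/def2-SVP, 59.8 kcal/mol at M06-2X/def2-TZVP and 58.9 kcal/mol at ωB97M-V/def2-TZVP.

The reaction energies belong to a separate question, namely where the isocyanide minimum lies against the nitrile minimum. At the geometry's own level the calculation gives a reaction energy in electronic energy between the minima at the two ends of the path at B3LYP-D3(BJ)/def2-SVP in the gas phase that comes to 20.4 kcal/mol. With the dispersion term left out it gives a reaction energy in electronic energy between the minima at the two ends of the path at B3LYP/def2-SVP//B3LYP-D3(BJ)/def2-SVP in the gas phase that comes to 20.6 kcal/mol. The next single point yields a reaction energy in electronic energy between the minima at the two ends of the path at M06-2X/def2-TZVP//B3LYP-D3(BJ)/def2-SVP in the gas phase that comes to 20.4 kcal/mol. The final single point yields a reaction energy in electronic energy between the minima at the two ends of the path at ωB97M-V/def2-TZVP//B3LYP-D3(BJ)/def2-SVP in the gas phase that comes to 20.9 kcal/mol.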